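`C[n:8]1[n:6][n:7][c:5](CC(F)(F)F)[n:2]1>>C[N-:8][N+:2]#[C:5]CC(F)(F)F.[N:6]#[N:7]`

`CCCC[c:5]1[n:7][n:6][n:8](C)[n:2]1>>CCCC[C:5]#[N+:2][N-:8]C.[N:7]#[N:6]`

Read from left to right, both reactions drawn here are of one class: each is a loss of dinitrogen from a 2-substituted tetrazole to a nitrile imine.

One group separates the two structures: the trifluoromethyl member carries a trifluoromethyl group where the propyl member carries a propyl group. In each, that group hangs on a methylene carbon, and the methylene is bonded to ring carbon C5. The changed group therefore stands one carbon away from a reacting atom and is bonded to no ring atom. Each starting molecule is a tetrazole, a five-membered ring of four nitrogens and one carbon. Reading round the ring gives N8, N6, N7, C5 and N2, and N2 closes back onto N8. N8 carries a methyl group in both members. Two ring bonds break in both reactions, C5-N7 and N8-N6, and no bond forms between atoms that were apart. The ring opens, and N6 and N7 leave as dinitrogen, with N6-N7 drawn as its triple bond. The other product is the open chain that remains, with C5-N2 drawn as a triple bond and N2 bonded to N8. It has a positive formal charge on N2 and a negative formal charge on N8, and it keeps the methyl group on N8 and the side chain on C5.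

Gaps of 1.0 kcal/mol or less are left uncalled; the kind of energy and the medium stay the same throughout: electronic energy, in the gas phase; the zero of both barriers is the reactant at its lowest located minimum; the energies at both levels rest on the geometries optimised at B3LYP-D3(BJ)/def2-SVP.

At B3LYP-D3(BJ)/def2-SVP the calculation gives 45.1 kcal/mol for the trifluoromethyl member and 44.0 kcal/mol for the propyl member; between the two lies a gap of 1.1 kcal/mol, the propyl member being the lower.

At ωB97M-V/def2-TZVP, the trifluoromethyl member has a barrier of 52.4 kcal/mol and the propyl member one of 50.9 kcal/mol; between the two lies a gap of 1.5 kcal/mol, the propyl member being the lower.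

With the change of level the trifluoromethyl member's barrier moves by +7.3 kcal/mol and the propyl member's by +6.9 kcal/mol: the gap (the propyl member's barrier less the trifluoromethyl member's) goes from -1.1 kcal/mol to -1.5 kcal/mol and so moves by 0.4 kcal/mol.

For the 46 pairs counted in this class, which 46 reactions make up, barriers move by 7.6 kcal/mol in the median, gaps by 0.4 kcal/mol, each taken without its sign; in eight of ten pairs the gap moves by 1.1 kcal/mol at most; 30 of the pairs have a gap that is called at B3LYP-D3(BJ)/def2-SVP: at ωB97M-V/def2-TZVP the order is kept in 26 of these, turned round in none and too close to call in 4; this pair is one of those counted.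

Where a further pair of the class comes in, the gap at B3LYP-D3(BJ)/def2-SVP stands for the gap at ωB97M-V/def2-TZVP, give or take 1.1 kcal/mol in eight cases of ten; the barriers themselves move at least twice as far: 7.6 kcal/mol in the median against 0.4 kcal/mol; what is counted is what the change of level does to a pair's gap, not the error of either level.

Worked on this pair: a move of 0.4 kcal/mol, within the allowance of 1.1 kcal/mol; the order of the two holds, with the propyl member the lower at B3LYP-D3(BJ)/def2-SVP as at ωB97M-V/def2-TZVP.

How often such an estimate holds was counted on some computed cases of the class; for further cases it may hold less often.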